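The reactant `N[CH:8]([C:6](=O)O)/[CH:5]=[CH:3]\[CH3:2]` is an unsaturated amino acid, and its groups are easy to place. C8 carries an amino group, one hydrogen, the carboxylic acid carbon C6 and the alkene carbon C5. C5 is double-bonded to C3, and each of these two alkene carbons bears one hydrogen. C3 is also joined to C2, the carbon of a methyl group, and H2 is one of the three hydrogens on C2. C6 bears the carbonyl oxygen and the hydroxyl group of the acid. The whole step is drawn as `N[CH:8]([C:6](=O)O)/[CH:5]=[CH:3]\[CH3:2]>>N/[CH:8]=[CH:5]/[CH:3]=[CH2:2].O=[CH:6]O`. Its class: steps of two public data sets, computed anew, in which bonds between the same elements form, break and change their order in the same pattern.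

Two bonds break in this step and one forms. The C2-H2 bond breaks and the C6-H2 bond forms, which takes H2 from the methyl carbon to the acid carbon. The C8-C6 bond breaks, which separates the acid carbon from the carbon chain. Along the chain of four carbons, C2-C3 rises to a double bond, C5-C3 drops to a single bond, and C8-C5 rises to a double bond. At the saddle point the reacting atoms C2, C3, C5, C8, C6 and H2 form a ring of six atoms. The amino group stays on C8, and the carbonyl oxygen and the hydroxyl group stay on C6; none of their bonds is among those that change. Two molecules come out. One is the aminobutadiene `[CH2:2]=[CH:3]/[CH:5]=[CH:8]/N`, with C2 now a methylene end and C8 a doubly bonded carbon bearing the amino group. The other is formic acid, `O=[CH:6]O`, in which C6 now bears the former H2.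

Barriers from the minimum at the reactant end of the path, in electronic energy, in the gas phase, on geometries optimised at B3LYP-D3(BJ)/def2-SVP. The barrier of this step: 53.4 kcal/mol at B3LYP/def2-SVP; 52.3 kcal/mol at B3LYP-D3(BJ)/def2-SVP; the move, -1.1 kcal/mol. Eight of ten of the 30 steps of its class computed alike show a move between -1.5 kcal/mol and -0.6 kcal/mol, with a median of -1.1 kcal/mol: this step lies inside that span. What to allow for on a next step of this class computed alike: 0.5 kcal/mol around the barrier at B3LYP/def2-SVP with the class's median added, as in eight of ten or more of these steps. For this step the sum is 52.3 kcal/mol and the barrier at B3LYP-D3(BJ)/def2-SVP 52.3 kcal/mol: 0.0 kcal/mol apart, within the allowance; without the median added the miss is 1.1 kcal/mol; this step is one of the 30 steps counted.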